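`c1ccc([S:9][O:8][CH2:5][C:3]#[C:1]c2cccnc2)cc1`

All right, let us look at what is on the board. S9 carries a phenyl ring and is bonded to O8; O8 sits on the methylene carbon C5; C5 is joined to C3, and C3 is tied by a triple bond to C1, which carries a pyridine ring. Here is the whole step as we draw it: `c1ccc([S:9][O:8][CH2:5][C:3]#[C:1]c2cccnc2)cc1>>c1ccc([S@@:9]([C:1](c2cccnc2)=[C:3]=[CH2:5])=[O:8])cc1`. The step drawn here, read from left to right, is a [2,3]-sigmatropic rearrangement of a propargylic sulfenate to an allenyl sulfoxide.

Reading across the arrow, we see C1-S9 form and C5-O8 break, while C3-C5 rises to a double bond and O8-S9 rises to a double bond. C1 now carries both the pyridine ring and S9, and C1, C3 and C5 make a chain with two double bonds.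

What should we make of this from the structures alone? The forecaster pictured S9, O8, C5, C3 and C1 closing into one cycle and expected a single transition state with no intermediate. The forecaster judged the sulfoxide to lie well downhill of the sulfenate, so it reasoned that the transition state should come early. The forecaster argued that C5-O8 should begin to lengthen before S9 would close in on C1, since the sigma bond would have to stretch to let the electrons flow. It expected the pyridine ring on C1 and the phenyl ring on S9 to make the barrier a little lower than for a bare alkyl case, and it thought a cyclic step of this kind would be facile.

Now to the calculation and its convention: the setting, unless another is named: electronic energy, B3LYP-D3(BJ)/def2-SVP, the gas phase, with a barrier measured from the minimum at the reactant end of the path. By bond order is meant the Wiberg bond order in the IAO basis.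

We look at C1-S9 and C5-O8 on the way up: at 24% of the stretch of the path in which the bonds change, the electronic energy at B3LYP-D3(BJ)/def2-SVP in the gas phase is 19.4 kcal/mol above the minimum at the reactant end of the path, with C1-S9 at 2.61 Å (bond order 0.15), C5-O8 at 1.85 Å (0.57). Where does the transition state lie? The transition state is reached at 40% of the stretch of the path in which the bonds change. Its height comes out as a barrier of 24.5 kcal/mol above the minimum at the reactant end of the path, in electronic energy at ωB97M-V/def2-TZVP//B3LYP-D3(BJ)/def2-SVP in the gas phase. On the path itself the climb is a barrier of 22.0 kcal/mol above the minimum at the reactant end of the path, in electronic energy at B3LYP-D3(BJ)/def2-SVP in the gas phase. The blind forecast of 17.0 kcal/mol for the barrier in electronic energy above the minimum at the reactant end of the path at B3LYP-D3(BJ)/def2-SVP in the gas phase turned out 5.0 kcal/mol too low.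

How far have C1-S9 and C5-O8 come at the transition state? The blind forecast that the transition state would be early does not hold: at the transition state the two forming and breaking bonds stand, on average, at 53% of their change in bond order; under 40% counts as early and over 60% as late, so it is central; the per cent of the stretch measures something else, the place on the way. And do these two bonds change together or one after the other? The blind forecast that C5-O8 would change before C1-S9 along the path holds: along the path C1-S9 lags behind C5-O8. Counted along the stretch, C5-O8 has made half of its change by 29% of the stretch of the path in which the bonds change. For the new bond, C1-S9 has made half of its change by 50% of that stretch. As to the shape of the path, the blind forecast that the path would run in one stage holds: the path has a single stage.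

Beyond the saddle we return to C1-S9 and C5-O8: at 74% of the stretch of the path in which the bonds change, the electronic energy at B3LYP-D3(BJ)/def2-SVP in the gas phase is 16.7 kcal/mol above the minimum at the reactant end of the path, with C1-S9 at 2.03 Å (bond order 0.60), C5-O8 at 2.67 Å (0.07). The point at 74% of that stretch is not the path's end: its energy stands 6.1 kcal/mol above the minimum at the product end of the path. The calculation gives a reaction energy of 10.6 kcal/mol between the minima at the two ends of the path, in electronic energy at B3LYP-D3(BJ)/def2-SVP in the gas phase. Oxidised sulfur needs a larger basis than def2-SVP. On the same geometries the more reliable ωB97M-V/def2-TZVP gives this step a reaction energy of +1.5 kcal/mol. By experiment this kind of rearrangement runs downhill, even where a calculation makes it uphill: in solution, propargylic sulfenates as a rule turn wholly into the allenyl sulfoxides.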